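What could the forecaster see, and what was hidden from it? It had the drawn structures, the list of bonds that change, and the method to be used. It had no energy, no length and no bond order. The starting molecule is `C[N:6]([CH3:7])[CH2:5]C=O`, an amine whose nitrogen N6 carries a methyl group, the methyl carbon C7 and the carbon C5, which bears the formyl group. On the product side stand `C[N+:6](=[CH2:7])[CH:5]=C[O-]` and `[H][H]`. Read off the drawing, C7-H7 breaks, C5-H5 breaks and H7-H5 forms. The reacting atoms H7, C7, N6, C5 and H5 make a ring of five atoms. The drawn product carries a positive formal charge on N6 and a negative one on oxygen.

What did the forecaster make of this? The forecaster reasoned that two strong bonds from carbon to hydrogen would have to stretch before the new bond between the hydrogens could pay anything back. It reasoned that the ring of five atoms would bring the two hydrogens toward each other with poor overlap. The forecaster thought that the lone pair on nitrogen should help as H7 leaves, and that the aldehyde should help by spreading charge onto oxygen. The forecaster held that these aids could not make the step cheap, since the charge separation in the product would remain costly without a surrounding medium. On the barrier it therefore expected a value above that of ordinary pericyclic steps. The forecaster argued that the product should lie high above the reactant, so that the saddle point should look like the product. It expected C7-H7 to be stretched and H7-H5 to be close to its final length.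

What has to be known to test this? The geometry comes before anything else. In the starting minimum the calculation gives C7-H7 measuring 1.11 Å at the reactant end of the path and C5-H5 measuring 1.11 Å. At the saddle point it gives 0.95 Å for H7-H5 and 1.59 Å for C7-H7 and 1.73 Å for C5-H5 at the transition state. The end point of the new bond is needed for scale, and the calculation gives H7-H5 measuring 0.76 Å at the product end of the path. Of the two bonds from carbon to hydrogen, C5-H5 at the transition state, 1.73 Å, is longer than C7-H7, 1.59 Å.

Lengths alone do not tell how much bonding is left. For that a convention is needed: bond orders are Wiberg bond orders in the IAO basis and charges are IAO charges. The calculation then finds H7-H5 with a bond order of 0.56 at the transition state, C7-H7 with a bond order of 0.38 and C5-H5 with a bond order of 0.31. What about the nitrogen, whose help the forecaster counted on? The calculation finds C7-N6 with a bond order of 1.28. Expressed as progress, the three forming and breaking bonds have made 62% of their change in bond order on average. Is there a hidden pause on the way? By the calculation, along the path the bonds change in one stage, and it gives a synchronicity of 0.95 at the transition state. Do the hydrogens carry charge as they leave? The calculation puts a charge of -0.01 e on H7 at the transition state and a charge of -0.02 e on H5. Is the saddle point a true one for this motion? It has a single imaginary frequency of 1009i cm-1.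

Now the energy can be asked for, and a convention is needed again: what follows is electronic energy at B3LYP-D3(BJ)/def2-SVP in the gas phase wherever nothing else is named, with each barrier counted from the minimum at the reactant end of the path. How high is the product side? The calculation gives a reaction energy of 45.2 kcal/mol in electronic energy between the minima at the two ends of the path at B3LYP-D3(BJ)/def2-SVP in the gas phase. How high is the saddle point, and does the answer depend on the functional? By the calculation, the same saddle point gives a barrier in electronic energy above the minimum at the reactant end of the path in the gas phase of 67.7 kcal/mol at M06-2X/def2-TZVP, 67.7 kcal/mol at ωB97M-V/def2-TZVP and 59.7 kcal/mol at B3LYP-D3(BJ)/def2-SVP.

That leaves the guesses, one at a time. On the height of the climb: the blind forecast of 68.0 kcal/mol for the barrier in electronic energy above the minimum at the reactant end of the path at B3LYP-D3(BJ)/def2-SVP in the gas phase came out 8.3 kcal/mol too high. On where the saddle point lies along the path: the blind forecast that the transition state would be late holds: the saddle point is late. On the new bond between the hydrogens: the blind forecast of 0.92 Å for H7-H5 at the transition state came out 0.03 Å too short, which counts as a hit. On the bond from the methyl carbon: the forecast of 1.50 Å for C7-H7 came out 0.09 Å too short, which counts as a hit.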